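I start from the drawing: `[CH:1]#[N+:6][CH2-:2].CC(C)[C:3]#[C:9]C>>CC(C)[C:3]1=[C:9](C)[CH:1]=[N:6][CH2:2]1`. On the left, C1 carries one hydrogen and has a triple bond to N6. N6 carries the positive formal charge. C2, a methylene end, carries the negative one. In the other molecule, C3 bears the isopropyl group and C9 bears the methyl group, and these two carbons share a triple bond.

The step drawn here, read from left to right, is a 1,3-dipolar cycloaddition of a nitrile ylide to an alkyne.

I read the labels. Two bonds form: C1-C9 and C2-C3. C9-C3 and C1-N6 are each drawn triple on the left and double on the right. The product is a ring of five atoms, and it carries no formal charge.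

That settles the drawing. The drawing gives me no energy, so I put my questions. How high is the saddle point? How far does that number differ from level to level? What is the reaction energy at each level?

The saddle point and the minima on both sides were optimised at B3LYP-D3(BJ)/def2-SVP. Every other level is a single point on those geometries. The level is B3LYP-D3(BJ)/def2-SVP in the gas phase and the energies are given in electronic energy, unless something else is named; a barrier is counted from the separated molecules.

I begin with the level of the optimisation, where the calculation has a barrier of 10.1 kcal/mol at B3LYP-D3(BJ)/def2-SVP in the gas phase, in electronic energy, above the separated molecules. The first single point yields a barrier of 14.8 kcal/mol at B3LYP/6-31G(d)//B3LYP-D3(BJ)/def2-SVP in the gas phase, in electronic energy, above the separated molecules. The next two levels share a functional and differ in basis set. One of them yields a barrier of 11.8 kcal/mol at M06-2X/6-311+G(d,p)//B3LYP-D3(BJ)/def2-SVP in the gas phase, in electronic energy, above the separated molecules. The other yields a barrier of 13.3 kcal/mol at M06-2X/def2-TZVP//B3LYP-D3(BJ)/def2-SVP in the gas phase, in electronic energy, above the separated molecules. The last single point brings a barrier of 12.5 kcal/mol at ωB97X-D/def2-SVP//B3LYP-D3(BJ)/def2-SVP in the gas phase, in electronic energy, above the separated molecules.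

Now the product side, with the levels in the same order. I begin again with the level of the optimisation and write down a reaction energy of -89.5 kcal/mol at B3LYP-D3(BJ)/def2-SVP in the gas phase, in electronic energy, between the separate, relaxed molecules of the two sides. Next comes a reaction energy of -86.1 kcal/mol at B3LYP/6-31G(d)//B3LYP-D3(BJ)/def2-SVP in the gas phase, in electronic energy, between the separate, relaxed molecules of the two sides. The pair with the shared functional opens with a reaction energy of -90.1 kcal/mol at M06-2X/6-311+G(d,p)//B3LYP-D3(BJ)/def2-SVP in the gas phase, in electronic energy, between the separate, relaxed molecules of the two sides. The second of that pair brings a reaction energy of -87.6 kcal/mol at M06-2X/def2-TZVP//B3LYP-D3(BJ)/def2-SVP in the gas phase, in electronic energy, between the separate, relaxed molecules of the two sides. The last entry is a reaction energy of -97.5 kcal/mol at ωB97X-D/def2-SVP//B3LYP-D3(BJ)/def2-SVP in the gas phase, in electronic energy, between the separate, relaxed molecules of the two sides.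

One question remains: how far does each single-point barrier stand from the barrier of the optimisation? I take the levels in the same order once more.

Going from B3LYP-D3(BJ)/def2-SVP to B3LYP/6-31G(d)//B3LYP-D3(BJ)/def2-SVP, in electronic energy in the gas phase, raises the barrier, counted from the separated molecules, by 4.7 kcal/mol. That is the first shift, and the pair comes next. Going from B3LYP-D3(BJ)/def2-SVP to M06-2X/6-311+G(d,p)//B3LYP-D3(BJ)/def2-SVP, in electronic energy in the gas phase, raises the barrier, counted from the separated molecules, by 1.7 kcal/mol. For the second basis set of the pair, going from B3LYP-D3(BJ)/def2-SVP to M06-2X/def2-TZVP//B3LYP-D3(BJ)/def2-SVP, in electronic energy in the gas phase, raises the barrier, counted from the separated molecules, by 3.2 kcal/mol. I close with the remaining level: going from B3LYP-D3(BJ)/def2-SVP to ωB97X-D/def2-SVP//B3LYP-D3(BJ)/def2-SVP, in electronic energy in the gas phase, raises the barrier, counted from the separated molecules, by 2.4 kcal/mol.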